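What can anyone know about this step from the structures alone? The forecaster had the drawn molecules and the list of bonds that change, and its view stopped there: every energy, length and bond order of the calculation lay hidden from it. The reaction as drawn is `C[N:4]=[C:1]=[NH:2].O=[C:8]=[O:3]>>C[n:4]1[c:8](=O)[o:3][n:2][cH:1]1`. To name the molecules, partner A is `C[N:4]=[C:1]=[NH:2]`, which bears C1, N2, N4 and H2, and partner B is `O=[C:8]=[O:3]`, which bears O3 and C8. Read the labels with care. In partner A, N4 bears the methyl group and is doubly bonded to C1, and C1 is doubly bonded to N2, which carries H2. In partner B, C8 is doubly bonded to O3 and to a second oxygen. In the product, the former H2 stands on C1, a five-membered ring runs through N4, C8, O3, N2 and C1, and the second oxygen stays on C8 as a carbonyl oxygen. Three bonds form, C1-H2, O3-N2 and N4-C8, and N2-H2 breaks.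

The forecaster reasoned that this was a cycloaddition across two cumulenes coupled to a shift of hydrogen. It concluded that this coupling would govern the barrier. It judged that bonding the weakly nucleophilic O3 to N2 would be unfavourable. The moving hydrogen was thought to force a triangular arrangement of N2, H2 and C1. Such a shift over a single atom should be disfavoured on its own, and the forecaster concluded that demanding it during ring closure would push the barrier above the cost of a simple cycloaddition. For the geometry, the forecaster pictured the hydrogen roughly midway between N2 and C1, with the forming C1-H2 bond stretched. It expected O3-N2 to be the weakest and latest of the new bonds, and it expected that contact to be still long. With the hydrogen in transit and the ring partly closed, the transition state should sit in the middle of the path.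

All of that remains reasoning until a saddle point stands behind it. Does one exist for this motion? The calculation locates one, with a single imaginary frequency of 679i cm-1. What moves in that mode? Of the stretching of the four forming and breaking bonds in the imaginary mode, N2-H2 makes up 75%. At the other end of the hydrogen's journey, of the stretching of the four forming and breaking bonds in the imaginary mode, C1-H2 makes up 4%.

How high does this point stand? An energy means nothing until its terms are fixed: the level is M06-2X/def2-TZVP//B3LYP-D3(BJ)/def2-SVP in the gas phase and the energies are given in electronic energy, unless something else is named; a barrier is counted from the separated molecules. On the geometries optimised at B3LYP-D3(BJ)/def2-SVP, the saddle point's and those of the minima on both sides, the barrier in electronic energy above the separated molecules in the gas phase comes to 78.1 kcal/mol at B3LYP-D3(BJ)/def2-SVP, 82.9 kcal/mol at ωB97M-V/def2-TZVP and 86.5 kcal/mol at M06-2X/def2-TZVP. The blind forecast of 55.0 kcal/mol for the barrier in electronic energy above the separated molecules at M06-2X/def2-TZVP//B3LYP-D3(BJ)/def2-SVP in the gas phase came out 31.5 kcal/mol too low.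

Which partner bears the cost of reaching this geometry? The 84.8 kcal/mol of electronic energy to distort partner A, the 11.7 kcal/mol of electronic energy to distort partner B and the electronic interaction energy of -18.4 kcal/mol between them add up to the barrier of 78.1 kcal/mol in electronic energy above the separated molecules at B3LYP-D3(BJ)/def2-SVP in the gas phase.

The next questions concern electrons and bonds, and these need their own terms: bond orders are Wiberg bond orders in the IAO basis and charges are IAO charges, at B3LYP-D3(BJ)/def2-SVP. Which direction of electron flow do the frontier orbitals offer? The gap from the HOMO of partner A to the LUMO of partner B at B3LYP-D3(BJ)/def2-SVP, 7.9 eV, is smaller than the gap from the HOMO of partner B to the LUMO of partner A at B3LYP-D3(BJ)/def2-SVP, 10.9 eV. Does charge really pass between the molecules? Partner A has given up 0.13 e of charge at the transition state, and partner B has taken up 0.13 e of charge at the transition state.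

Now the distances, one contact at a time. How close has H2 come to C1? The optimised structure has C1-H2 measuring 1.09 Å at the product end of the path, beside C1-H2 measuring 1.16 Å at the transition state. The forecast of 1.40 Å for C1-H2 came out 0.24 Å too long. What of the contact between O3 and N2? Here the computed geometry holds O3-N2 measuring 1.41 Å at the product end of the path, beside O3-N2 measuring 2.25 Å at the transition state. For this contact, the forecast of 1.95 Å for O3-N2 came out 0.30 Å too short. Two bonds remain to be asked about. The ring bond from N4 to C8 shows N4-C8 measuring 1.39 Å at the product end of the path, beside N4-C8 measuring 2.04 Å at the transition state. The breaking bond shows N2-H2 measuring 1.02 Å at the reactant end of the path, beside N2-H2 measuring 1.65 Å at the transition state.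

Distances alone leave one question open: how far has each bond come on its own scale? For the two bonds at the hydrogen, N2-H2 has covered 80% of the way to its product bond order, and C1-H2 has covered 73% of the way to its product bond order. For the two ring bonds, N4-C8 has covered 25% of the way to its product bond order, and O3-N2 has covered 19% of the way to its product bond order. Over all four, the four forming and breaking bonds have made 49% of their change in bond order on average, and the step has a synchronicity of 0.63 at the transition state. Along the path the bonds change in one stage. The blind forecast that the transition state would be central holds: the saddle point is central.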